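Take the ring of five reacting atoms at the transition state of `CC[C:3]#[N+:4][N-:6]C.C[C:9]#[CH:7]>>CC[c:3]1[n:4][n:6](C)[cH:7][c:9]1C`: C3, N4, N6, C7 and C9, the atoms where every bond change of this reaction happens. What do you have on the left? In `CC[C:3]#[N+:4][N-:6]C` you have three atoms in a row, C3, N4 and N6. C3 carries an ethyl group and is joined to N4 by a triple bond. N4 bears a formal plus charge, and N6, next to it, bears a formal minus charge and a methyl group. In `[CH:7]#[C:9]C` you have two carbons joined by a triple bond: C9 carries a methyl group and C7 a hydrogen.

Which atoms have to meet? Read it off the product, `CC[c:3]1[n:4][n:6](C)[cH:7][c:9]1C`. There C3 is bonded to C9, and N6 is bonded to C7. So C3-C9 forms and N6-C7 forms: two bonds form in this step, and they close a ring. What of the bonds already there? The formal charges on N4 and N6 are gone in the product. C3-N4, N4-N6 and C9-C7 all stand in the ring as drawn, and neither triple bond is drawn there any more. Now walk around the product. Going from C3 you pass N4, N6, C7 and C9, and then you are back at C3. The ethyl group on C3 stands next to the methyl group on C9, and the methyl group on N6 stands next to the hydrogen on C7. How high is the pass on the way there?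

Energies are electronic, at B3LYP-D3(BJ)/def2-SVP; the barrier is counted from the complex of the two partners; each number in a solvent rests on single points at the gas-phase geometries and is set against the gas phase; 0.5 kcal/mol or less counts as about the same. The calculation finds a barrier of 9.5 kcal/mol in the gas phase for this step. In acetonitrile the conductor-like model raises the barrier by 0.7 kcal/mol and SMD raises it by 1.0 kcal/mol. In toluene the conductor-like model raises the barrier by 0.4 kcal/mol and SMD raises it by 0.7 kcal/mol: the first counts as about the same as in the gas phase. Between the two solvents in the conductor-like model the barrier differs by 0.3 kcal/mol, which counts as about the same. By charge is meant the IAO charge. The labelled atoms are C3, N4 and N6 of `CC[C:3]#[N+:4][N-:6]C` and C7 and C9 of `[CH:7]#[C:9]C`, and the bonds that change at them are the new bonds C3-C9 and N6-C7 and the existing bonds N4-N6, C3-N4 and C9-C7. At the transition state the labelled atoms bear 0.18 e less charge, signs aside, than at the reactant end of the path. In every 100 steps computed alike whose labelled atoms bear over 0.10 e less charge, signs aside, at the transition state, acetonitrile in the conductor-like model lowers the barrier in 31, raises it in 33 and leaves it about the same in 36: this step belongs to the 33 with the higher barrier; in SMD acetonitrile raises this step's barrier.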